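The reactant side holds a single molecule, `C[C:8]1([NH2:3])[N:5]=[CH:7][O:9][CH:1]=[CH:6]1`: a six-membered ring with one oxygen and one nitrogen in it, and one ring carbon that bears both a methyl group and an amino group. The product side shows an open-chain amidine with a formyl group on nitrogen, `C/[C:8](=[N:5]/[CH:7]=[O:9])[NH2:3]`, and acetylene, `[CH:1]#[CH:6]`. Two ring bonds break, C8-C6 and C1-O9. In the calculation the product end of the path is one complex in which the product molecules lie side by side.

The IAO charges on the labelled atoms, at B3LYP-D3(BJ)/def2-SVP, in e, each at the reactant end of the path, at the transition state and at the product end: C8 0.24, 0.33, 0.33; N5 -0.32, -0.38, -0.44; C7 0.19, 0.26, 0.31; O9 -0.30, -0.46, -0.49; C1 0.04, -0.05, -0.20; C6 -0.24, -0.29, -0.21; N3 -0.54, -0.47, -0.41.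

O9 is the ring oxygen, drawn between the vinyl carbon C1 and the imine carbon C7, and it ends up as the formyl oxygen of the chain. The computed charges show that among the labelled atoms O9 has become more negative by 0.16 e on the way to the transition state, more than any other.

The Wiberg bond orders (IAO basis, at B3LYP-D3(BJ)/def2-SVP) of the bonds that change, again at the reactant end of the path, the transition state and the product end: C8-C6 0.98, 0.35, 0.00; C1-O9 1.02, 0.38, 0.02; C8-N5 0.96, 1.26, 1.46; C8-N3 0.99, 1.21, 1.38; C7-N5 1.89, 1.51, 1.24; C7-O9 1.02, 1.39, 1.66; C1-C6 1.84, 2.44, 2.98.

C8-C6 ties the carbon with the methyl and amino groups to the two-carbon unit that leaves as acetylene, and C1-O9 ties the other end of that unit to the ring oxygen. Over the bonds that form or break (C8-C6 and C1-O9), and not over those that only change their order, the synchronicity at the transition state comes to 1.00; at 1 all of them would have gone through the same share of their change in bond order.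

The transition state has a single imaginary frequency of 603i cm-1; of the stretching of the two breaking bonds in that mode C8-C6 makes up the largest share, 53%.

O9 is bonded to two carbons in the ring as drawn and to the formyl carbon alone in the chain. Added up over the changing bonds that end at one atom, the Wiberg orders at the reactant end of the path, at the transition state and at the product end come to: O9 (C1-O9 and C7-O9): 2.04, 1.77, 1.68, at the transition state neither lowest nor highest by as much as 0.10.

For this step of the ring, which sets acetylene free, the calculation gives a barrier in electronic energy above the minimum at the reactant end of the path at ωB97M-V/def2-TZVP//B3LYP-D3(BJ)/def2-SVP in the gas phase that comes to 61.1 kcal/mol.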